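Two molecules meet: ethene, and a carbamic acid whose nitrogen bears two hydroxyl groups and whose carbon bears one hydroxyl group and a carbonyl oxygen. The labelled reaction is `C=[CH2:8].ON(O)[C:6](O)=[O:9]>>C=[CH:8][C:6](O)(N(O)O)[OH:9]`. As drawn, C6-C8 forms, O9-H8 forms and C8-H8 breaks, and the product is a vinyl-substituted carbon holding two hydroxyl groups and the nitrogen. The reacting atoms close a ring of four atoms at the transition state.

In the calculation, at the reactant end of the path the two partners lie side by side in one complex.

In the order reactant end of the path, transition state, product end, the bonds that change have these Wiberg orders (IAO basis, at B3LYP-D3(BJ)/def2-SVP): C6-C8 0.00, 0.54, 0.97; O9-H8 0.00, 0.26, 0.83; C8-H8 0.95, 0.43, 0.00; C6-O9 1.73, 1.14, 0.96.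

C6-C8 joins the vinyl carbon to the former carbonyl carbon, while O9-H8 is the bond of the new hydroxyl group; at the transition state C6-C8, which forms, has gone through 56% of its change in bond order, the most among the bonds that form or break, and O9-H8, which forms, through 32%, the least.

Over the bonds that form or break (C6-C8, O9-H8 and C8-H8), and not over those that only change their order, the synchronicity at the transition state comes to 0.84; at 1 all of them would have gone through the same share of their change in bond order.

Atom by atom, the IAO charge, at B3LYP-D3(BJ)/def2-SVP, in e at the reactant end of the path, the transition state, the product end: C8 -0.27, -0.34, -0.16; H8 0.14, 0.31, 0.35; O9 -0.47, -0.66, -0.53; C6 0.57, 0.56, 0.50.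

O9 is the carbonyl oxygen of the acid, drawn doubly bonded to C6 on the left and as a hydroxyl oxygen on the right; at the transition state O9 is more negative than at the reactant end of the path, by 0.19 e, and than at the product end, by 0.13 e.

H8 is the vinyl hydrogen of ethene, bonded to C8 on the left and to O9 on the right; the largest shift toward positive charge among the named atoms on the way to the transition state is H8's: 0.17 e.

Reactant end of the path, transition state, product end: in that order, the sum of the Wiberg orders of the changing bonds that end at one atom: O9 (O9-H8 and C6-O9): 1.73, 1.40, 1.79, the transition state's the lowest of the three; H8 (O9-H8 and C8-H8): 0.95, 0.69, 0.83, the transition state's the lowest of the three.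

Of every 100 named atoms, in the steps computed for this set as this one was, that have two or more changing bonds and are more negative at the transition state than at either end of the path, the sum of these bonds' orders is lowest at the transition state, by 0.10 or more against both ends, in 95, neither lowest nor highest by that much in 5, and highest in 0; O9 is one of the 95 with the lowest sum at the transition state.

For this transfer of the vinyl hydrogen across the ring of four atoms, the computed step has a barrier in electronic energy above the separated molecules at ωB97M-V/def2-TZVP//B3LYP-D3(BJ)/def2-SVP in the gas phase that comes to 72.2 kcal/mol.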